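`C1CC1/[CH:1]=[S+:3]/[O-:2].C[C:8]#[C:6]c1ccoc1`

The ring of atoms to watch is the ring of five at the saddle point, made up of C1, S3, O2, C6 and C8, in this step: `C1CC1/[CH:1]=[S+:3]/[O-:2].C[C:8]#[C:6]c1ccoc1>>C[C:8]1=[C:6](c2ccoc2)[O:2][S:3][C@@H:1]1C1CC1`. As drawn, from left to right, this step is a 1,3-dipolar cycloaddition of a sulfine (a thiocarbonyl oxide) to an alkyne.

Read the drawing as you would before ordering the reagents. The sulfine carries a cyclopropyl group on C1, and its oxygen, O2, is bonded to S3. The alkyne has a methyl group on C8 and a furan ring on C6. Two bonds form: C1-C8 closes at the carbon with the methyl group, and O2-C6 closes at the carbon with the furan ring. C1-S3 drops to a single bond. C8-C6 drops to a double bond. The product is a five-membered ring as drawn, with sulfur and oxygen side by side, and the furan ring and the cyclopropyl group are carried along untouched.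

The saddle point and the minima on both sides were optimised at B3LYP-D3(BJ)/def2-SVP, and every other level here is a single point on those geometries. Anyone planning this reaction has questions at this stage. How high is the barrier at each level? What reaction energy comes with each? How far apart do the numbers lie from level to level?

The level is B3LYP-D3(BJ)/def2-SVP in the gas phase and the energies are given in electronic energy, unless something else is named; a barrier is counted from the separated molecules. The level of the geometry itself gives a 14.0 kcal/mol barrier in electronic energy above the separated molecules at B3LYP-D3(BJ)/def2-SVP in the gas phase. The next level in line comes out with a 19.0 kcal/mol barrier in electronic energy above the separated molecules at M06-2X/6-311+G(d,p)//B3LYP-D3(BJ)/def2-SVP in the gas phase. The third level lands on a 24.0 kcal/mol barrier in electronic energy above the separated molecules at ωB97M-V/def2-TZVP//B3LYP-D3(BJ)/def2-SVP in the gas phase.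

Now the whole step, from the starting molecules to the ring. The level of the geometry gives a reaction energy of -60.5 kcal/mol in electronic energy between the separate, relaxed molecules of the two sides at B3LYP-D3(BJ)/def2-SVP in the gas phase. The next level in line comes out with a reaction energy of -58.9 kcal/mol in electronic energy between the separate, relaxed molecules of the two sides at M06-2X/6-311+G(d,p)//B3LYP-D3(BJ)/def2-SVP in the gas phase. The third level lands on a reaction energy of -49.9 kcal/mol in electronic energy between the separate, relaxed molecules of the two sides at ωB97M-V/def2-TZVP//B3LYP-D3(BJ)/def2-SVP in the gas phase.

Back to the barrier, and to the gaps from level to level, in the same order. Set against B3LYP-D3(BJ)/def2-SVP, M06-2X/6-311+G(d,p)//B3LYP-D3(BJ)/def2-SVP raises the barrier, counted from the separated molecules, by 5.1 kcal/mol, both in electronic energy in the gas phase. Next in line, set against B3LYP-D3(BJ)/def2-SVP, ωB97M-V/def2-TZVP//B3LYP-D3(BJ)/def2-SVP raises the barrier, counted from the separated molecules, by 10.0 kcal/mol, both in electronic energy in the gas phase.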